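What happens at the atoms of this step, and how high is its barrier?

Let us begin with the groups on the reacting atoms, as they stand in `C[B@@H-:3](c1cc(F)cc(F)c1)[N+:9](C)=[CH2:4]>>C[B:3](c1cc(F)cc(F)c1)[N:9](C)[CH3:4]`. B3 carries four substituents: a methyl group, a phenyl ring with fluorine at both positions meta to boron, the hydrogen H3, and N9. This boron atom bears the formal negative charge. N9 bears the formal positive charge, and besides its single bond to B3 it has one methyl group and a double bond to C4. C4 is a methylene end with two hydrogens.

The step drawn here, read from left to right, is a hydride shift from boron to carbon in the Lewis adduct of a borane and an imine.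

The step starts from the Lewis adduct of the borane and the imine, and the B-N bond stays; the saddle point and the path are computed here for that adduct alone, in the gas phase.

Now watch H3. The bond B3-H3 breaks, the new bond H3-C4 forms, and C4-N9 drops to a single bond. In the product, C4 is a second methyl group on N9, and this nitrogen has lost its formal charge. B3 now bears three substituents, the methyl group, the fluorinated ring and N9, and has no formal charge either.

Barriers from the reactant at its lowest located minimum, in electronic energy, in the gas phase, on geometries optimised at B3LYP-D3(BJ)/def2-SVP.

At B3LYP-D3(BJ)/def2-SVP this step's barrier is 29.9 kcal/mol, at B3LYP-D3(BJ)/def2-TZVP 30.4 kcal/mol: a move by +0.5 kcal/mol.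

The median move among 108 steps of its class computed alike is +0.3 kcal/mol; eight of ten are found in the span from -0.4 kcal/mol to +0.7 kcal/mol: this step lies inside that span.

A small median move, +0.3 kcal/mol: the allowance is what to mind; the B3LYP-D3(BJ)/def2-TZVP barrier of a next step computed alike is estimated from its B3LYP-D3(BJ)/def2-SVP barrier by adding the class's median, and 0.7 kcal/mol is the allowance: among the steps counted the allowance covered eight of ten or more.

Left as it stands, this step's 29.9 kcal/mol at B3LYP-D3(BJ)/def2-SVP lies 0.5 kcal/mol from its barrier at B3LYP-D3(BJ)/def2-TZVP; the sum comes to 30.2 kcal/mol with the median, 0.2 kcal/mol away: within the allowance.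

The 108 steps counted do not include this step.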